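`C=C[CH2:4][NH:2][CH:8](O)[CH2:6]C`

The bonds to be made and broken, C6-H4, C8-C6 and C4-H4, are named from the carbon labels in the reaction `C=C[CH2:4][NH:2][CH:8](O)[CH2:6]C>>C=C/[CH:4]=[NH+:2]\[CH-:8]O.C[CH3:6]`; H4 is a hydrogen that starts on C4. The steps classed with this one are steps that start from one molecule, taken from two public data sets and computed anew; they share one pattern of bonds with it: a carbon-hydrogen bond forms, a carbon-carbon bond breaks, a carbon-hydrogen bond breaks and a carbon-nitrogen single bond becomes a double bond. Membership goes by the changing bonds and by which of them share an atom, not by what else the molecule bears; the largest member has 10 non-hydrogen atoms.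

The reactant `C=C[CH2:4][NH:2][CH:8](O)[CH2:6]C` is one open-chain molecule, neutral as drawn, built around the secondary amine nitrogen N2. On one side of N2 stands C4, a methylene carbon that carries a vinyl group and, as one of its two hydrogens, H4. On the other side stands C8, a carbon with a hydroxyl group, one hydrogen and an ethyl group. C6 is the methylene carbon of that ethyl group and carries a methyl group. C8-C6 breaks, which detaches the ethyl group from C8. C4-H4 breaks and C6-H4 forms in the same step, and H4 ends on C6. Two molecules result. C6, now bearing the former H4, belongs to ethane, `CC`. The other product, `C=C/[CH:4]=[NH+:2]\[CH-:8]O`, is drawn with a double bond between C4 and N2, a formal positive charge on N2 and a formal negative charge on C8, which now bears N2, the hydroxyl group and one hydrogen.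

The two barriers told here count from the minimum at the reactant end of the path; in this class one molecule passes through the saddle point; all at B3LYP-D3(BJ)/def2-SVP in the gas phase, the geometries and harmonic frequencies too. A barrier with zero-point energy is the electronic barrier plus the change in the energy that vibrations retain at absolute zero. This step has an electronic barrier of 77.2 kcal/mol; with zero-point energy it stands at 71.6 kcal/mol: a correction of -5.6 kcal/mol. In the 69 steps counted for this class the median correction is -5.8 kcal/mol, four in five from -6.5 kcal/mol to -4.4 kcal/mol; this step's correction lies inside that range. To estimate a further step of this class, take 5.8 kcal/mol off its electronic barrier and expect to be within 1.4 kcal/mol, as for at least four in five counted steps. For this step the median correction gives 71.4 kcal/mol, the computed barrier 71.6 kcal/mol: a gap of 0.2 kcal/mol, inside the margin. B3LYP-D3(BJ)/def2-SVP puts this step's electronic barrier too low: on the same geometries ωB97M-V/def2-TZVP gives 85.7 kcal/mol.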